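I start with the drawing: `FC(F)C[C:6](=[O:8])[CH2:4][SiH3:1]>>FC(F)C[C:6]([O:8][SiH3:1])=[CH2:4]`. C4 carries the silyl group, Si1, and C4 is bonded to the carbonyl carbon C6. C6 is double-bonded to O8. On its third side, C6 carries a methylene, and that methylene leads to a carbon with two fluorines. This side chain has no labels on it, and none of its bonds changes as drawn. So everything happens in the short stretch from Si1 through C4 and C6 to O8. Si1-C4 breaks. Si1-O8 forms. C4-C6 rises to a double bond. C6-O8 drops to a single bond. As drawn, from left to right, this step is a 1,3-shift of a silyl group from carbon to oxygen.

Now my questions. How high is the saddle point between these two ends? Is that height one number, or several? Does it move when I change the kind of energy? Does it move when I change the method on the same geometries?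

I need a convention before I can answer. Energies are given in electronic energy at ωB97M-V/def2-TZVP//B3LYP-D3(BJ)/def2-SVP in the gas phase, unless something else is named, and a barrier is counted from the reactant at its lowest located minimum.

I begin with the bare energy. The calculation finds a barrier of 29.0 kcal/mol in electronic energy above the reactant at its lowest located minimum at ωB97M-V/def2-TZVP//B3LYP-D3(BJ)/def2-SVP in the gas phase.

Next I bring in the vibrations, one kind of energy at a time. Zero-point energy comes now, and I write down a barrier of 28.2 kcal/mol in electronic energy with zero-point energy above the reactant at its lowest located minimum at ωB97M-V/def2-TZVP//B3LYP-D3(BJ)/def2-SVP in the gas phase. For the method behind the geometries, going from electronic energy to electronic energy with zero-point energy at B3LYP-D3(BJ)/def2-SVP in the gas phase moves the barrier, counted from the reactant at its lowest located minimum, by 0.8 kcal/mol, which counts as about the same.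

Enthalpy is my next stop. Here I note a barrier of 27.8 kcal/mol in enthalpy above the reactant at its lowest located minimum at ωB97M-V/def2-TZVP//B3LYP-D3(BJ)/def2-SVP in the gas phase. I check the same move with the method behind the geometries: going from electronic energy to enthalpy at B3LYP-D3(BJ)/def2-SVP in the gas phase lowers the barrier, counted from the reactant at its lowest located minimum, by 1.2 kcal/mol.

Then comes free energy. In harmonic form, the saddle point stands at a barrier of 28.7 kcal/mol in free energy (harmonic, 1 atm) above the reactant at its lowest located minimum at ωB97M-V/def2-TZVP//B3LYP-D3(BJ)/def2-SVP in the gas phase. The same method check applies here too: going from electronic energy to free energy (harmonic, 1 atm) at B3LYP-D3(BJ)/def2-SVP in the gas phase moves the barrier, counted from the reactant at its lowest located minimum, by 0.3 kcal/mol, which counts as about the same.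

Now the soft vibrations. The treatment of low modes after Grimme places each vibration's entropy between that of a harmonic oscillator and that of a free rotor, closer to the rotor the softer the vibration, while zero-point energy and enthalpy stay harmonic. With that treatment I write a barrier of 28.7 kcal/mol in free energy (low modes after Grimme, 1 atm) above the reactant at its lowest located minimum at ωB97M-V/def2-TZVP//B3LYP-D3(BJ)/def2-SVP in the gas phase.

The standard state is the last thing to change. I take the harmonic case again and note a barrier of 28.7 kcal/mol in free energy (harmonic, 1 M) above the reactant at its lowest located minimum at ωB97M-V/def2-TZVP//B3LYP-D3(BJ)/def2-SVP in the gas phase. The Grimme case in that state stands at a barrier of 28.7 kcal/mol in free energy (low modes after Grimme, 1 M) above the reactant at its lowest located minimum at ωB97M-V/def2-TZVP//B3LYP-D3(BJ)/def2-SVP in the gas phase.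

That settles the kinds of energy, so I turn to the method. I keep the geometries and change only what is computed on them. On the geometries optimised at B3LYP-D3(BJ)/def2-SVP, the saddle point's and those of the minima on both sides, the barrier in electronic energy above the reactant at its lowest located minimum in the gas phase comes to 33.2 kcal/mol at B3LYP-D3(BJ)/def2-SVP, 33.4 kcal/mol at M06-2X/6-311+G(d,p), 32.2 kcal/mol at M06-2X/6-31G(d), 29.0 kcal/mol at PBE0-D3(BJ)/def2-TZVP and 29.0 kcal/mol at ωB97M-V/def2-TZVP.

Two of these I now set against the method behind the geometries. Set against B3LYP-D3(BJ)/def2-SVP, M06-2X/6-311+G(d,p)//B3LYP-D3(BJ)/def2-SVP moves the barrier, counted from the reactant at its lowest located minimum, by 0.2 kcal/mol, which counts as about the same, both in electronic energy in the gas phase. Set against B3LYP-D3(BJ)/def2-SVP, PBE0-D3(BJ)/def2-TZVP//B3LYP-D3(BJ)/def2-SVP lowers the barrier, counted from the reactant at its lowest located minimum, by 4.2 kcal/mol, both in electronic energy in the gas phase.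

One thing remains: where the step leads. At the far end Si1 is bonded to O8, and C4 is joined to C6 by a double bond.

I note a reaction energy in electronic energy between the minima at the two ends of the path at B3LYP-D3(BJ)/def2-SVP in the gas phase that comes to -6.6 kcal/mol.

I finish on a reaction energy in electronic energy between the minima at the two ends of the path at ωB97M-V/def2-TZVP//B3LYP-D3(BJ)/def2-SVP in the gas phase that comes to -9.4 kcal/mol.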